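Look at what you are given before anything moves. One molecule is `C[N:6]=[CH2:7]`: N6 carries a methyl group and is doubly bonded to the methylene carbon C7. The other is `N[C:8](O)=[CH2:1]`: C8 bears an amino group and a hydroxyl group, and it is doubly bonded to the methylene carbon C1. The product is `C[N:6]1[CH2:7][CH2:1][C:8]1(N)O`, a ring of four atoms as drawn. What must happen to get there? C7-C1 forms and N6-C8 forms. C8-C1 drops to a single bond, and C7-N6 drops to a single bond.

What would you say with the structures alone in front of you? The forecaster reasoned that the lone pairs of the amino and hydroxyl groups push electron density toward C1. It thought that C7 should be the electrophilic site of the other molecule. From this one would expect C1 to attack C7 at the start, with N6 closing onto C8 afterwards. The forecaster pictured positive charge growing at C8 and negative charge growing at N6 in between. It expected no separate intermediate in the gas phase, yet it expected a path over one transition state that would run in two stages. The forecaster judged that the transition state should lie early, since only one of the new bonds would be partly made there. For the height, the forecaster argued that a very nucleophilic alkene would meet a neutral and unactivated partner, and it guessed a barrier of middling size.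

Now walk the path with me. Two conventions come with us. For energies, unless something else is named, an energy here is an electronic energy at B3LYP-D3(BJ)/def2-SVP in the gas phase, and a barrier is counted from the complex of the two partners. For the bonding, the bond orders are of Wiberg's kind, in the IAO basis and the charges are IAO charges.

Where do the two new contacts stand near the reactant end? In the calculation, at 26% of the stretch of the path in which the bonds change the electronic energy at B3LYP-D3(BJ)/def2-SVP in the gas phase is 36.7 kcal/mol above the complex of the two partners, with C7-C1 at 1.95 Å (bond order 0.38), N6-C8 at 2.71 Å (0.07). Keep your eye on both distances and on the energy as you go on toward the middle of the stretch. There, at 50% of that stretch the energy is 45.4 kcal/mol, with C7-C1 at 1.60 Å (bond order 0.92), N6-C8 at 2.46 Å (0.25).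

Where is the top? The calculation places it so that the transition state lies at 44% of the stretch of the path in which the bonds change. The blind forecast that the transition state would be early does not hold: judged by how far the bond changes have come, the transition state is central.

Now the sequence of the two new bonds. The forecast that C7-C1 would change before N6-C8 along the path holds: along the path N6-C8 lags behind C7-C1. And the form of the path as a whole: the forecast that the path would run in two stages does not hold: the path has a single stage.

How high is the climb? The path's own top corresponds to a 48.7 kcal/mol barrier in electronic energy above the complex of the two partners at B3LYP-D3(BJ)/def2-SVP in the gas phase. Single-point energies on the same geometries give a 47.8 kcal/mol barrier in electronic energy above the complex of the two partners at ωB97M-V/def2-TZVP//B3LYP-D3(BJ)/def2-SVP in the gas phase. On the height, the blind forecast of 30.0 kcal/mol for the barrier in electronic energy above the complex of the two partners at B3LYP-D3(BJ)/def2-SVP in the gas phase was 18.7 kcal/mol too low.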